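How high is the barrier for `CC[CH:2]=[N+:4]=[N-:8].C1COC([C:3]#[CH:9])O1>>CC[C@H:2]1[N:4]=[N:8][C:3](C2OCCO2)=[CH:9]1`, and what does its transition state look like?

Seeing these two molecules, the forecaster reasoned that the ethyl group on C2 should make the diazo carbon richer in electrons and raise the filled orbital of that end. Before we follow that thought any further, let us fix what we are looking at.

The step drawn here, read from left to right, is a 1,3-dipolar cycloaddition of a diazo compound to an alkyne.

Partner A is `CC[CH:2]=[N+:4]=[N-:8]`, which bears C2, N4 and N8, and partner B is `[CH:9]#[C:3]C1OCCO1`, which bears C3 and C9.

Look at the drawing with me for a moment. In partner A, C2 carries the ethyl group and a hydrogen, and it is joined to N4, which is joined to the end atom N8. In partner B, C3 carries a five-membered ring with two oxygen atoms, and C9 is the alkyne end with its hydrogen. Two bonds form, C2-C9 and N8-C3, and the five atoms C2, N4, N8, C3 and C9 end up in one ring. In that drawn ring C2-N4 drops to a single bond, N4 is double-bonded to N8, and C3 is double-bonded to C9.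

Now back to the forecaster and the rest of its line of thought. The forecaster judged the acetal group on C3 to be a weak inductive acceptor. It reasoned that this group should polarize the alkyne slightly and put the larger empty-orbital coefficient on C9. The forecaster inferred that C2-C9 should be clearly the shorter of the two forming bonds at the transition state. The forecaster expected the alkyl donor on the dipole and the weak acceptor on the alkyne to lower the barrier somewhat. The forecaster assumed that the climb would be counted from the weakly bound complex of the two partners. The forecaster argued that trading two pi bonds for two sigma bonds should release a lot of energy. It concluded that the transition state should be early, with both forming bonds still long.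

Now we can open the calculation and take one question at a time. Begin with the shape of the path. The path has a single stage, and its saddle point has a single imaginary frequency of 422i cm-1. The reacting atoms there form a ring of five atoms.

Look at the new carbon-carbon contact, where the computed structure has C2-C9 at 2.24 Å at the transition state. The forecast of 2.22 Å for C2-C9 turned out 0.02 Å too short, which counts as a hit. The nitrogen-carbon contact sits at N8-C3 at 2.38 Å. The forecast of 2.45 Å for N8-C3 turned out 0.07 Å too long, which counts as a hit. Follow those two bonds to the ring you saw in the drawing, and the path ends with C2-C9 at 1.49 Å at the product end of the path and N8-C3 at 1.43 Å.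

For progress along the path we need a second measure, and bond orders are Wiberg bond orders in the IAO basis and charges are IAO charges, at B3LYP-D3(BJ)/def2-SVP. The forming bonds carry a bond order of 0.30 for C2-C9 at the transition state and a bond order of 0.22 for N8-C3. Among the bonds that the partners bring along, the calculation has a bond order of 1.31 for C2-N4, a bond order of 2.58 for C9-C3 and a bond order of 2.29 for N4-N8. Put as progress, C2-C9 has covered 29% of the way to its product bond order, and N8-C3 has covered 20% of the way to its product bond order. On average the two forming bonds stand at 25% of their change in bond order. The calculation also assigns a synchronicity of 0.82 at the transition state. Now the motion itself: of the stretching of the two forming bonds in the imaginary mode, C2-C9 makes up 64%, and of the stretching of the two forming bonds in the imaginary mode, N8-C3 makes up 36%. As to where the saddle point stands on the path, the blind forecast that the transition state would be early holds: the saddle point is early.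

Energies come next, and the setting, unless another is named: electronic energy, ωB97X-D/def2-TZVP//B3LYP-D3(BJ)/def2-SVP, the gas phase, with a barrier measured from the complex of the two partners. Start with the balance of the whole step, which comes to a -56.3 kcal/mol reaction energy in electronic energy between the minima at the two ends of the path at ωB97X-D/def2-TZVP//B3LYP-D3(BJ)/def2-SVP in the gas phase.

Swapping the surroundings is one check on the climb. At B3LYP-D3(BJ)/def2-SVP, in electronic energy, the SMD (solvation model based on density) continuum model of acetonitrile in place of the gas phase moves the barrier, counted from the complex of the two partners, by 0.9 kcal/mol: the two values count as about the same. At B3LYP-D3(BJ)/def2-SVP, in electronic energy, the SMD (solvation model based on density) continuum model of toluene in place of the gas phase moves the barrier, counted from the complex of the two partners, by 0.6 kcal/mol: the two values count as about the same.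

That leaves the height you asked about. With the saddle point and the minima on both sides kept as optimised at B3LYP-D3(BJ)/def2-SVP, the barrier in electronic energy above the complex of the two partners in the gas phase comes to 15.2 kcal/mol at B3LYP-D3(BJ)/def2-SVP, 15.0 kcal/mol at B3LYP/6-31G(d), 15.3 kcal/mol at B3LYP-D3(BJ)/def2-TZVP, 13.9 kcal/mol at PBE0-D3(BJ)/def2-SVP and 17.9 kcal/mol at ωB97X-D/def2-TZVP. The blind forecast of 15.0 kcal/mol for the barrier in electronic energy above the complex of the two partners at ωB97X-D/def2-TZVP//B3LYP-D3(BJ)/def2-SVP in the gas phase turned out 2.9 kcal/mol too low.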